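`COC(=O)[CH:1]=[N+:4]=[N-:3].C/[CH:7]=[N:2]/C`

Which bonds must be made and which lost, among the atoms C1, C7, N2, N3 and N4, stands in the drawn reaction `COC(=O)[CH:1]=[N+:4]=[N-:3].C/[CH:7]=[N:2]/C>>COC(=O)[C@H:1]1[N:4]=[N:3][N:2](C)[C@H:7]1C`. As drawn, from left to right, this step is a 1,3-dipolar cycloaddition of a diazo compound to an imine.

On the left are two open-chain molecules. The first is methyl diazoacetate: C1 carries one hydrogen and the ester group and is doubly bonded to N4, which bears a formal positive charge and is doubly bonded to the terminal N3, which bears a formal negative charge. The second is an imine with a double bond between C7 and N2; C7 carries one hydrogen and a methyl group, and N2 carries a methyl group. On the right is one neutral molecule, a triazoline, with a five-membered ring of C1, N4, N3, N2 and C7. Two new bonds close that ring: C1-C7 forms between the two carbons, and N3-N2 forms between the terminal diazo nitrogen and the imine nitrogen. C1-N4 drops to a single bond, and C7-N2 drops to a single bond. In the product N4 and N3 carry no formal charge and are drawn with a double bond between them, and N2 has three single bonds. C1 and C7 are each drawn as a stereocentre.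

By reaction energy is meant the difference between the separate, relaxed molecules of the two sides; both levels are run on one set of geometries, from B3LYP-D3(BJ)/def2-SVP; electronic energies in the gas phase are used throughout. At B3LYP-D3(BJ)/def2-SVP this step's reaction energy is -18.0 kcal/mol; at B3LYP-D3(BJ)/def2-TZVP it is -11.2 kcal/mol: the reaction energy shifts by +6.8 kcal/mol. Among the 68 steps counted for this class, the same change of level shifts the reaction energy by +6.8 kcal/mol in the median, by +5.6 kcal/mol to +8.4 kcal/mol in eight of ten; among those counted, this step lies inside that span. Given a further step of the class, its reaction energy at B3LYP-D3(BJ)/def2-SVP plus 6.8 kcal/mol stands for the one at B3LYP-D3(BJ)/def2-TZVP; 1.6 kcal/mol is the margin (how far that span reaches from its median); it is the shift's spread that the margin measures: how near either level comes to the true value is another matter. On this step -18.0 kcal/mol plus 6.8 kcal/mol gives -11.2 kcal/mol, which is the value computed at B3LYP-D3(BJ)/def2-TZVP to the tenth. On the same geometries the more reliable ωB97M-V/def2-TZVP gives this step a reaction energy of -20.5 kcal/mol.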